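`c1c([C@@]2([C@@H](C)Br)C[C:4](=[CH2:7])C(O2)=O)cccc1.C[C:3](C)C`

Student: What happens when the tert-butyl radical meets this substrate, and how hard is it for the two to bond?

Tutor: How far apart do C7 and C3 stand at the saddle point, and what does it cost to get there? Let us begin with the drawing: `c1c([C@@]2([C@@H](C)Br)C[C:4](=[CH2:7])C(O2)=O)cccc1.C[C:3](C)C>>c1ccccc1[C@@]1([C@H](Br)C)C[C:4]([CH2:7][C:3](C)(C)C)C(O1)=O`. The change drawn is an addition of a carbon radical at the methylene end of an alkene that bears a carbonyl group.

Read the substrate patiently. It holds a five-membered ring with one oxygen atom in it, and a carbonyl group sits in that ring. C4 is a ring atom bonded to the carbonyl carbon, and it carries the methylene carbon C7 outside the ring through a double bond. A phenyl group and a bromoethyl group share a ring carbon on the far side of the ring methylene. C3 is the radical carbon, and it bears three methyl groups.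

One bond forms, C7-C3. C7-C4 falls to a single bond, and C4 carries the unpaired electron in the product as drawn.

So, how long are these two bonds at the transition state? Take the drawn double bond: the calculation shows a C7-C4 separation of 1.32 Å at the start of the path. The two bonds in question appear as C7-C3 at 2.37 Å in the transition structure and C7-C4 at 1.35 Å at the saddle point. The finished bonds appear as C7-C3 at 1.56 Å at the product end and C7-C4 at 1.48 Å at the product end of the path.

Now for the cost. To put energies on this step, gas-phase electronic energy is meant, counted from the complex of the two partners. OrbMol v2 (a neural network potential) supplied both geometries and energies. The climb comes out as a barrier that comes to 1.5 kcal/mol. And where does the step finish? For the whole step there is a reaction energy that comes to -29.4 kcal/mol between the path's two minima. One arrangement and conformer of the partners was followed, and a lower one may exist. The potential was fitted to ωB97M-V in def2-TZVPD.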